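Which bonds change in the step `C/[C:5](C1OCCO1)=[S+:9]\[O-:1].C[CH:7]=[CH2:3]>>C[C@@:5]1(C2OCCO2)[S:9][O:1][C@@H:7](C)[CH2:3]1`, and what does the calculation give for its barrier?

C5-C3 and O1-C7 have to be made. C5-S9 drops to a single bond, and C3-C7 drops to a single bond, so no bond breaks outright. As drawn, from left to right, this step is a 1,3-dipolar cycloaddition of a sulfine (a thiocarbonyl oxide) to an alkene.

The sulfine `C/[C:5](C1OCCO1)=[S+:9]\[O-:1]` is an open chain of three atoms, C5, S9 and O1, with S9 in the centre. S9 carries the formal positive charge and O1 the formal negative charge; C5 is double-bonded to S9, and S9 is singly bonded to O1. Beyond S9, C5 bears two groups: a methyl group and a dioxolane ring, joined through the ring carbon that lies between the two ring oxygens. That ring has five atoms, two oxygens and three carbons, and it stays as drawn. The alkene `C[CH:7]=[CH2:3]` is propene: C7 bears a methyl group and one hydrogen, and C3 is the methylene end. The two new bonds join the methylene end C3 to the sulfine carbon C5 and the methyl-bearing C7 to the sulfine oxygen O1. S9 stays between C5 and O1, and S9-O1 is drawn as a single bond on both sides of the arrow. The transition state is exo, and its reacting atoms form a ring of five atoms.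

The product `C[C@@:5]1(C2OCCO2)[S:9][O:1][C@@H:7](C)[CH2:3]1` holds a new five-membered ring of C5, C3, C7, O1 and S9, with both formal charges gone. C5 now bears the methyl group, the dioxolane ring, S9 and C3; C7 bears its methyl group, one hydrogen, O1 and C3. Each of these two carbons is a stereocentre, drawn with a defined configuration.

Both barriers are electronic energies in the gas phase, counted from the separated molecules, on geometries from B3LYP-D3(BJ)/def2-SVP. From M06-2X/def2-TZVP to ωB97M-V/def2-TZVP this step's barrier goes from 21.6 kcal/mol to 21.9 kcal/mol: by +0.3 kcal/mol. Among the 423 steps of its class computed alike the median move is +0.3 kcal/mol; between -0.3 kcal/mol and +0.8 kcal/mol lie eight of ten: this step lies inside that span. A small median move, +0.3 kcal/mol: on a next step of this class computed alike allow for 0.6 kcal/mol around the barrier at M06-2X/def2-TZVP with the median added: so near the sum came to the barrier at ωB97M-V/def2-TZVP in eight of ten or more of these steps. For this step too the sum came within the allowance: 21.9 kcal/mol, 0.0 kcal/mol from its barrier at ωB97M-V/def2-TZVP.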